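I begin with what the forecaster had in front of it. It had the structures and the bonds that change. It had no number from any calculation. The drawing it had: `c1cccc(c1)N1CC[N:1](C[C@@H]2CC(C(=O)O2)(CC)CC)CC1.C([CH2:2][Br:8])=C>>c1cc(N2CC[N+:1](CC2)([CH2:2]C=C)C[C@H]2OC(=O)C(CC)(CC)C2)ccc1.[Br-:8]`

What happens here is a substitution of halide by a tertiary amine.

I read the drawing. N1 is a ring nitrogen, and it bears the methylene link to the lactone. The other nitrogen of that ring bears the phenyl group. C2 is the allylic methylene carbon, and it carries Br8. N1-C2 forms and C2-Br8 breaks. The products carry a formal positive charge on N1 and a formal negative charge on Br8.

Now the forecaster's reasoning. The forecaster reasoned that separating charges with nothing around them would be costly. It expected the vinyl group to stabilise the carbon at C2 through overlap with the reacting orbitals. It thought bromide a good leaving group with a weak carbon-halogen bond. The forecaster judged that the large, polarisable substrate should stabilise the transition state. It reasoned that attraction between the partners should lower the apparent barrier. It expected some cost at N1 from the ring and the side chain on that atom. It then guessed a single figure for the barrier. It pictured a late transition state with separated charges and expected a stretched C2-Br8 distance. It expected N1-C2 to be clearly longer than the final bond. It thought the vinyl help and the cost at N1 should keep that distance slightly loose.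

I turn to the calculation. A neural network potential named OrbMol v2 provided both geometries and energies. The measure is gas-phase electronic energy, from the separated molecules, unless said otherwise.

What is the barrier? The calculation gives a barrier that comes to 22.3 kcal/mol. The blind forecast of 18.0 kcal/mol for the barrier proved 4.3 kcal/mol too low. The path started from one initial conformer.

Next, the bonds themselves. GFN2-xTB supplied both the charges and the Wiberg bond orders. I read N1-C2 with a bond order of 0.34 at the transition state and C2-Br8 with a bond order of 0.44.

Now the lengths, with the bond that breaks. I begin with C2-Br8 of length 1.96 Å at the reactant end of the path. Next to it stands a C2-Br8 distance of 2.59 Å at the transition state. The guess of 2.50 Å for C2-Br8 came out 0.09 Å too short.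

Now the bond that forms. I note N1-C2 of length 1.52 Å at the product end. Beside it I set an N1-C2 distance of 2.00 Å in the transition state. The guess of 2.10 Å for N1-C2 came out 0.10 Å too long. The potential mimics ωB97M-V with def2-TZVPD.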